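Take the step as drawn: `O=C1CC[N+:6](=[CH2:7])[N-:8]1.c1cc([C:9]#[CH:5])co1>>O=C1CC[N:6]2[CH2:7][CH:5]=[C:9](c3ccoc3)[N:8]12`. What sits on the reacting atoms? In the left-hand molecule you see a ring in which N6 and N8 are bonded to each other. N6 bears the positive charge and carries C7, a bare methylene end. N8 bears the negative charge, and its other neighbour is the carbonyl carbon of the ring. Now the alkyne: which end is which? C5 carries a hydrogen, and C9 carries the furan ring.

Which bonds must change? You join C7 to C5 and N8 to C9, so two bonds form. C7-N6 is drawn double in the reactant and single in the product, and C5-C9 is drawn triple in the alkyne and double in the product. Walk round N6, C7, C5, C9 and N8 and you arrive at N6 again, so a new ring closes.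

The step drawn here, read from left to right, is a 1,3-dipolar cycloaddition of an azomethine imine to an alkyne.

The saddle point and the minima on both sides were optimised at B3LYP-D3(BJ)/def2-SVP, and every other level you meet today is a single point on those geometries. So what is open? How high is the barrier at each level? What reaction energy does each level give? And how far apart do the levels put these numbers? Here the level is B3LYP-D3(BJ)/def2-SVP in the gas phase, energies are told in electronic energy and a barrier is measured from the separated molecules, save where something else is named.

Start with the barrier: in the calculation, with the saddle point and the minima on both sides kept as optimised at B3LYP-D3(BJ)/def2-SVP, the barrier in electronic energy above the separated molecules in the gas phase comes to 3.8 kcal/mol at B3LYP-D3(BJ)/def2-SVP, 11.5 kcal/mol at B3LYP/6-31G(d), 8.7 kcal/mol at M06-2X/6-311+G(d,p), 10.8 kcal/mol at M06-2X/def2-TZVP, 6.5 kcal/mol at PBE0-D3(BJ)/def2-TZVP and 9.8 kcal/mol at ωB97M-V/def2-TZVP.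

Now the reaction energies. The step comes out with a -62.1 kcal/mol reaction energy in electronic energy between the separate, relaxed molecules of the two sides at B3LYP-D3(BJ)/def2-SVP in the gas phase. Beside it stands a -53.5 kcal/mol reaction energy in electronic energy between the separate, relaxed molecules of the two sides at B3LYP/6-31G(d)//B3LYP-D3(BJ)/def2-SVP in the gas phase. Then come a -57.4 kcal/mol reaction energy in electronic energy between the separate, relaxed molecules of the two sides at M06-2X/6-311+G(d,p)//B3LYP-D3(BJ)/def2-SVP in the gas phase and a -55.6 kcal/mol reaction energy in electronic energy between the separate, relaxed molecules of the two sides at M06-2X/def2-TZVP//B3LYP-D3(BJ)/def2-SVP in the gas phase. The remaining two values are a -62.5 kcal/mol reaction energy in electronic energy between the separate, relaxed molecules of the two sides at PBE0-D3(BJ)/def2-TZVP//B3LYP-D3(BJ)/def2-SVP in the gas phase and a -59.1 kcal/mol reaction energy in electronic energy between the separate, relaxed molecules of the two sides at ωB97M-V/def2-TZVP//B3LYP-D3(BJ)/def2-SVP in the gas phase.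

How far does the barrier at each level stand from the barrier at the geometry's own level? Take the levels in the same order as before. To begin with, from B3LYP-D3(BJ)/def2-SVP to B3LYP/6-31G(d)//B3LYP-D3(BJ)/def2-SVP the barrier, counted from the separated molecules, rises by 7.7 kcal/mol; both barriers are in electronic energy in the gas phase. Next, from B3LYP-D3(BJ)/def2-SVP to M06-2X/6-311+G(d,p)//B3LYP-D3(BJ)/def2-SVP the barrier, counted from the separated molecules, rises by 4.9 kcal/mol; both barriers are in electronic energy in the gas phase. Then, from B3LYP-D3(BJ)/def2-SVP to M06-2X/def2-TZVP//B3LYP-D3(BJ)/def2-SVP the barrier, counted from the separated molecules, rises by 7.0 kcal/mol; both barriers are in electronic energy in the gas phase. After that, from B3LYP-D3(BJ)/def2-SVP to PBE0-D3(BJ)/def2-TZVP//B3LYP-D3(BJ)/def2-SVP the barrier, counted from the separated molecules, rises by 2.7 kcal/mol; both barriers are in electronic energy in the gas phase. Finally, from B3LYP-D3(BJ)/def2-SVP to ωB97M-V/def2-TZVP//B3LYP-D3(BJ)/def2-SVP the barrier, counted from the separated molecules, rises by 6.0 kcal/mol; both barriers are in electronic energy in the gas phase.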